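Which bonds do you have to make and break to cross this step, `C[N+:8]([CH-:7][C:9](C(F)F)=[CH2:2])=[CH2:3]>>C[N:8]1[CH:7]=[C:9](C(F)F)[CH2:2][CH2:3]1`? As drawn, from left to right, this step is a 1,5-electrocyclisation of a C-vinyl azomethine ylide. You make one new bond, C3-C2, and it joins two methylene ends. And what do you break? No pair of bonded atoms separates. Instead, N8-C3 drops to a single bond, C9-C2 drops to a single bond, and C7-C9 rises to a double bond. What is the molecule on the left? It is an open chain with a formal positive charge on N8 and a formal negative charge on C7. What sits at the reacting atoms? N8 bears a methyl group, C7 bears one hydrogen, and C9 bears a difluoromethyl group. And the molecule on the right? It is a neutral five-membered ring with one nitrogen in it. All energies are electronic energies in the gas phase; the two levels differ in how the energy is computed, not in the structures: the geometries are those of B3LYP-D3(BJ)/def2-SVP; a reaction energy is the difference between the reactant and the product, each at its lowest located minimum. The reaction energy of this step is -42.0 kcal/mol at M06-2X/def2-TZVP, -45.7 kcal/mol at ωB97M-V/def2-TZVP; that is a shift of -3.7 kcal/mol. Among the 124 steps counted for this class, the shift has its median at -3.5 kcal/mol; -4.4 kcal/mol to -2.1 kcal/mol holds eight of ten; among those counted, this step lies inside that span. As to a further step of the class, the class's rule gives that step's reaction energy at ωB97M-V/def2-TZVP as the one at M06-2X/def2-TZVP less 3.5 kcal/mol; 1.4 kcal/mol is the margin (how far that span reaches from its median); the margin is on the shift between the two levels alone, not on how accurate either level is. On this step: -42.0 kcal/mol less 3.5 kcal/mol gives -45.5 kcal/mol; the value computed at ωB97M-V/def2-TZVP is -45.7 kcal/mol; the difference, 0.2 kcal/mol, is inside the margin.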